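`O=C[C:8]([CH:2]=[CH2:3])=[CH2:6].CC(=O)OC[CH:1]=[O:7]`

One swap, the group on C8: a formyl group in one member, a bromine atom in the other, and everything else stays as it is. The formyl member as drawn: `O=C[C:8]([CH:2]=[CH2:3])=[CH2:6].CC(=O)OC[CH:1]=[O:7]>>CC(=O)OC[C@@H:1]1[CH2:6][C:8](C=O)=[CH:2][CH2:3][O:7]1`. The bromo member as drawn: `Br[C:8]([CH:2]=[CH2:3])=[CH2:6].CC(=O)OC[CH:1]=[O:7]>>CC(=O)OC[C@H:1]1[CH2:6][C:8](Br)=[CH:2][CH2:3][O:7]1`.

Reading the drawings: the aldehyde partner, `CC(=O)OC[CH:1]=[O:7]`, is the same in both and brings C1 and O7, joined by their double bond. The diene brings the chain C6, C8, C2, C3. Two bonds form: C6-C1 joins one methylene end of the diene to the aldehyde carbon, and C3-O7 joins the other methylene end to the aldehyde oxygen. Inside the diene, C8-C2 rises to a double bond, while C6-C8 and C2-C3 each drop to a single bond. C1-O7 drops to a single bond as well. The product ring holds six atoms: C1, C6, C8, C2, C3 and O7.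

Where does the changed group sit? C8 itself takes on no new partner. It is bonded directly to C6, an atom that gains a bond, and C3, the other diene atom that gains one, is reached from C8 through C2.

Open questions: what happens to the barrier when formyl replaces bromo? Does C6-C1, the new bond next to the group, look different at the transition state? Does C3-O7, at the other end of the diene? And where does each step end?

Energies now: here the level is ωB97M-V/def2-TZVP//B3LYP-D3(BJ)/def2-SVP in the gas phase, energies are told in electronic energy and a barrier is measured from the separated molecules, save where something else is named. In the calculation, from the bromo member to the formyl member the barrier in electronic energy above the separated molecules at ωB97M-V/def2-TZVP//B3LYP-D3(BJ)/def2-SVP in the gas phase goes down by 1.2 kcal/mol, from 22.9 kcal/mol to 21.7 kcal/mol.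

On to the saddle points. Each transition state is endo, with the reacting atoms in a ring of six atoms. For the bonds, the bond orders are of Wiberg's kind, in the IAO basis, at B3LYP-D3(BJ)/def2-SVP. How long is C6-C1 in each member and how far has it come, and then the same for C3-O7? Here the two members are about the same in the C6-C1 distance, the C3-O7 distance, the share of its change in bond order that C6-C1 has made and the share of its change in bond order that C3-O7 has made, all at the transition state. Placed along the path, the transition state is central in both members.

At the end of the step, the reaction energy in electronic energy between the separate, relaxed molecules of the two sides at ωB97M-V/def2-TZVP//B3LYP-D3(BJ)/def2-SVP in the gas phase for the bromo member, -29.3 kcal/mol, is higher than that for the formyl member, -32.8 kcal/mol.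

For the barrier once more, the barrier in electronic energy above the separated molecules at B3LYP-D3(BJ)/def2-SVP in the gas phase for the formyl member, 15.0 kcal/mol, is lower than that for the bromo member, 17.0 kcal/mol.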